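`O=[C:1]=[CH:7]F.COC(OC)[CH:5]=[O:8]>>COC(OC)[C@@H:5]1[C@@H:7](F)[C:1](=O)[O:8]1`

`O=[C:1]=[CH:7]Br.COC(OC)[CH:5]=[O:8]>>COC(OC)[C@H:5]1[C@H:7](Br)[C:1](=O)[O:8]1`

The two reactions drawn here belong to one class: read from left to right, each is a [2+2] cycloaddition of a ketene with a carbonyl compound to a beta-lactone.

The fluoro member and the bromo member differ in one atom, the halogen on C7 of the ketene: fluorine in the one, bromine in the other. In each ketene, C1 is the central carbon, doubly bonded to its oxygen and to C7, and C7 carries a hydrogen as well as the halogen. The partner is the same molecule in both reactions, an aldehyde whose carbon C5 bears a hydrogen, is doubly bonded to O8 and is attached to a carbon holding two methoxy groups. Two bonds form in each reaction: C7-C5 joins the halogen-bearing ketene carbon to the aldehyde carbon, and C1-O8 joins the central ketene carbon to the aldehyde oxygen. C7-C1 drops to a single bond, and C5-O8 drops to a single bond. The changed group thus sits directly on a reacting atom, one that gains a new bond. Each product holds a four-membered ring. Its ring atoms are C1, C7, C5 and O8. C1 keeps its oxygen as a carbonyl group, C7 keeps the halogen, and C5 carries the dimethoxymethyl group.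

The barriers are given in electronic energy, in the gas phase; at 1.0 kcal/mol or less a gap counts as too close to call; the zero of both barriers is the separated molecules; no structure is optimised anew for either level: the geometries are those of B3LYP-D3(BJ)/def2-SVP.

The fluoro member's barrier stands at 7.2 kcal/mol and the bromo member's at 11.4 kcal/mol at B3LYP-D3(BJ)/def2-SVP, a gap of 4.2 kcal/mol with the fluoro member as the lower.

At B3LYP-D3(BJ)/def2-TZVP the calculation gives 9.7 kcal/mol for the fluoro member and 14.6 kcal/mol for the bromo member: the fluoro member has the lower barrier, by 4.9 kcal/mol.

Between B3LYP-D3(BJ)/def2-SVP and B3LYP-D3(BJ)/def2-TZVP the two barriers move by +2.5 kcal/mol (the fluoro member) and +3.2 kcal/mol (the bromo member); the bromo member's barrier less the fluoro member's makes a gap of +4.2 kcal/mol before the change and of +4.9 kcal/mol after, a move of 0.7 kcal/mol.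

For the 461 pairs counted in this class, which 357 reactions make up, barriers move by 2.8 kcal/mol in the median, gaps by 0.4 kcal/mol, each taken without its sign; in eight of ten pairs the gap moves by 0.8 kcal/mol at most; of the 338 pairs whose gap is called at B3LYP-D3(BJ)/def2-SVP, the order at B3LYP-D3(BJ)/def2-TZVP is the same in 323, the reverse in none and too close to call in 15; this pair is one of those counted.

Should a further pair of this class come up, the gap at B3LYP-D3(BJ)/def2-SVP carries over to B3LYP-D3(BJ)/def2-TZVP as it is, within 0.8 kcal/mol in eight cases of ten; a single barrier is another matter: its median move, 2.8 kcal/mol, is at least twice the gap's, 0.4 kcal/mol; none of these numbers says how accurate either level is.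

For this pair the gap's move is 0.7 kcal/mol: within the 0.8 kcal/mol that covers eight cases of ten; the fluoro member has the lower barrier at B3LYP-D3(BJ)/def2-SVP and at B3LYP-D3(BJ)/def2-TZVP alike: the order holds.

How often such an estimate holds was counted on some computed cases of the class; for further cases it may hold less often.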